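The forecaster's first thought was that this would be an exchange among four atoms. The reactants are `C[NH:6]N` and `C[CH:7](C)[C:5](=O)O`, the products `C[CH2:7]C` and `C[N:6](N)[C:5](=O)O`. Read off the drawings, C5-N6 forms and C7-H6 forms, while N6-H6 breaks and C7-C5 breaks. The reacting atoms make a ring of four atoms at the transition state.

How high would the barrier be? The forecaster reasoned that C7 is a saturated carbon with no lone pair and no low-lying orbital to take up density. It thought that such a carbon should be a very poor leaving group. The forecaster argued that nothing would steady the negative character that should build on C7, and that the two methyl groups should if anything work against it. It reasoned that the small ring of reacting atoms would add to the cost. Some relief was expected from the amino group next to N6, which should make that nitrogen a better nucleophile. The forecaster thought that the carbonyl group could take up density as N6 comes near. The forecaster also thought that attraction between the partners would bring the transition state down a little. The barrier was expected to be very high all the same.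

What would the geometry look like? The forecaster pictured N6 already well attached to C5, with C5 expected to approach a tetrahedral or five-coordinate arrangement. It therefore expected the distance between C5 and N6 to be close to that of a finished bond. The forecaster reasoned that the negative character on C7 would have to develop before a saturated carbon could take up H6. On that reasoning H6 should stand clearly removed from N6.

Where would the transition state lie between the two sides? The forecaster expected the two sides to differ only slightly in energy. It reasoned that a carbon-nitrogen bond far along and a hydrogen in mid-transfer should add up to a central position.

The RGD1 data set gives the saddle point and the energies: electronic energies at B3LYP-D3/TZVP in the gas phase, each side as the set optimised it, each molecule on its own. Ours, on the set's geometries, are the bond orders (Wiberg, IAO basis) and the IAO charges, at B3LYP-D3(BJ)/def2-SVP. The set assigned the saddle point to this reaction with a trained classifier, and it reports no path followed from it at a DFT level.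

How close is N6 to C5? The optimised saddle point has a C5-N6 distance of 1.57 Å at the transition state. On this contact, the forecast of 1.55 Å for C5-N6 came out 0.02 Å too short, which counts as a hit.

And where does H6 stand with respect to N6? The same structure shows an N6-H6 distance of 1.19 Å. The forecast of 1.30 Å for N6-H6 came out 0.11 Å too long, which counts as a hit.

What of the other two edges of the ring? They come out as a C7-C5 distance of 2.25 Å and a C7-H6 distance of 1.58 Å.

How far has each bond changed in bond order? For the two bonds at C5, C5-N6 stands at 65% of its change in bond order, and C7-C5 stands at 68% of its change in bond order. For the two bonds at H6, N6-H6 stands at 43% of its change in bond order, and C7-H6 stands at 28% of its change in bond order. Over the whole ring, the four forming and breaking bonds have made 51% of their change in bond order on average. As to the position, the blind forecast that the transition state would be central holds: the transition state is central.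

How do the two sides compare in energy? The data set's energies yield a reaction energy of -9.8 kcal/mol. At this level, with each molecule on its own, the two sides lie further apart in energy than the forecaster expected. For the way back there is a reverse barrier above the separate products that comes to 79.1 kcal/mol.

How high is the forward climb? The calculation finds a barrier above the separate reactants that comes to 69.3 kcal/mol. Set against that number, the blind forecast of 78.0 kcal/mol for the barrier came out 8.7 kcal/mol too high.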